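In `O=[c:2]1[o:6][n:3][c:9](-[c:5]2ccc(C3CCCC3)o2)[o:1]1` a five-membered ring runs through C2, O6, N3, C9 and O1. C2 carries a carbonyl oxygen outside the ring and is bonded to both ring oxygens, O6 and O1. N3 stands between O6 and C9, and N3-O6 is the single nitrogen-oxygen link of the molecule. C9 is bonded to N3, O1 and C5. C5 belongs to a furan ring, and the other carbon next to the furan oxygen carries a cyclopentyl group. The whole substituent is thus attached to the five-membered ring through C5-C9.

The step as drawn is `O=[c:2]1[o:6][n:3][c:9](-[c:5]2ccc(C3CCCC3)o2)[o:1]1>>O=[C:2]=[O:6].c1c[c:5]([N:3]=[C:9]=[O:1])oc1C1CCCC1`.

The step drawn here, read from left to right, is a loss of carbon dioxide from a dioxazolone to an isocyanate (the Lossen type).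

Comparing the two sides, C5-N3 forms, while C5-C9, N3-O6 and C2-O1 break. One bond forms and three break, so C5 ends up on N3 in place of C9. C9 and O1 stay joined, and C9-O1 rises to a double bond in the isocyanate group. C2 and O6 also stay joined, and O6-C2 rises to a double bond in carbon dioxide, which carries away C2, O6 and the carbonyl oxygen. The furan ring and the cyclopentyl group appear alike on both sides.

Following the step requires a common footing for energies and bonds. The level is B3LYP-D3(BJ)/def2-SVP in the gas phase, the energies are given in electronic energy and a barrier is counted from the minimum at the reactant end of the path, unless something else is named. By bond order is meant the Wiberg bond order in the IAO basis.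

The atoms to watch are N3 and O6, C2 and O1 in the ring, and C5 with N3. 25% into the stretch of the path in which the bonds change, the electronic energy at B3LYP-D3(BJ)/def2-SVP in the gas phase stands at 37.2 kcal/mol above the minimum at the reactant end of the path; C5-N3 is 2.14 Å long (bond order 0.15), C5-C9 is 1.48 Å long (0.93), N3-O6 is 1.86 Å long (0.49), C2-O1 is 1.86 Å long (0.41).

Where does the transition state lie? The transition state lies at 31% of the stretch of the path in which the bonds change.

How high does the path climb? The climb comes out as a barrier of 38.7 kcal/mol above the minimum at the reactant end of the path, in electronic energy at B3LYP-D3(BJ)/def2-SVP in the gas phase, and beside it stands a barrier of 42.5 kcal/mol above the minimum at the reactant end of the path, in electronic energy at ωB97M-V/def2-TZVP//B3LYP-D3(BJ)/def2-SVP in the gas phase.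

How far have the four bonds moved at the transition state? At the transition state the four forming and breaking bonds stand, on average, at 43% of their change in bond order; under 40% counts as early and over 60% as late, so it is central; the per cent of the stretch measures something else, the place on the way.

Do the bonds change together or one after the other? Along the path C2-O1 and N3-O6 change together, and along the path N3-O6 changes before C5-N3. For the bond to C9, along the path C5-C9 lags behind N3-O6. Along the path the bonds change in one stage.

The atom to look at now is C5, with its bonds to N3 and C9. 76% into the stretch of the path in which the bonds change, the electronic energy at B3LYP-D3(BJ)/def2-SVP in the gas phase stands at 0.2 kcal/mol above the minimum at the reactant end of the path; C5-N3 is 1.47 Å long (bond order 0.87), C5-C9 is 1.72 Å long (0.37), N3-O6 is 2.60 Å long (0.00), C2-O1 is 2.44 Å long (0.02).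

The path goes on beyond the point at 76% of that stretch: the energy there is still 46.8 kcal/mol above the minimum at the product end of the path. The step as a whole has a reaction energy of -46.6 kcal/mol between the minima at the two ends of the path, in electronic energy at B3LYP-D3(BJ)/def2-SVP in the gas phase.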